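Among the bonds to be made and broken in `COC(=O)[C:3]1=[C:5](COC(C)=O)[N:10](C)[C:9](=[O:2])[C:4]1=[O:8]>>COC(=O)[C:3](/[C:5](COC(C)=O)=[N:10]/C)=[C:4]=[O:8].[C-:9]#[O+:2]`, N10-C9 and C9-C4 are the two that break, and no pair of atoms apart on the left is joined on the right. As drawn, from left to right, this step is a loss of carbon monoxide from a pyrrole-2,3-dione to an imidoylketene. The reactant, `COC(=O)[C:3]1=[C:5](COC(C)=O)[N:10](C)[C:9](=[O:2])[C:4]1=[O:8]`, has a five-membered ring of C3, C5, N10, C9 and C4. C9 and C4 are adjacent ring carbonyl carbons, C9 double-bonded to O2 and C4 double-bonded to O8. N10 joins C9 to C5 and bears a methyl group, which gives C9 the bonding of a lactam carbonyl carbon. C3 and C5 share the ring's carbon-carbon double bond. C3 bears a methyl ester group and is bonded to C4, and C5 bears an acetoxymethyl group, a methylene carbon tied through oxygen to an acetyl group. The product side holds two separate molecules. One is carbon monoxide, `[C-:9]#[O+:2]`, made up of C9 and O2, drawn with a triple bond, a formal negative charge on C9 and a formal positive charge on O2. The other is `C/[N:10]=[C:5](\COC(C)=O)[C:3](=[C:4]=[O:8])C(=O)OC`, an open chain with no ring. In it C4-C3 rises to a double bond, and C4 is the ketene carbon bonded to both C3 and O8. N10-C5 rises to a double bond, which makes the imine unit, with N10 bonded to C5 and to its methyl group alone. C3-C5 drops to a single bond, the link between the ketene unit and the imine unit. The comparison is of electronic energies in the gas phase; both levels are run on one set of geometries, from B3LYP-D3(BJ)/def2-SVP; a reaction energy is the difference between the separate, relaxed molecules of the two sides. This step's reaction energy is 40.1 kcal/mol at B3LYP-D3(BJ)/def2-SVP and 28.8 kcal/mol at ωB97M-V/def2-TZVP; that is a shift of -11.3 kcal/mol. For this class (226 counted steps), the shift has a median of -10.5 kcal/mol, eight of ten from -11.2 kcal/mol to -9.6 kcal/mol; this step is among those counted and lies under that span. Given a further step of the class, the class's rule gives that step's reaction energy at ωB97M-V/def2-TZVP as the one at B3LYP-D3(BJ)/def2-SVP less 10.5 kcal/mol; 0.9 kcal/mol is the margin, that span's farthest reach from its median; such a margin covers the move from one level to the other and says nothing of the error left at the second. Worked on this step, 40.1 kcal/mol less 10.5 kcal/mol makes 29.6 kcal/mol, where ωB97M-V/def2-TZVP gives 28.8 kcal/mol, 0.8 kcal/mol away, inside the margin; a step beyond the span's end nearer the median can still lie inside the margin, which is the span's longer side.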